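Look at what sits on the reacting atoms in `COC(=O)[c:3]1o[cH:2][cH:8][cH:9]1.Fc1cccc([CH:4]=[O:6])c1>>COC(=O)[C@@:3]12O[C@@H:2]([CH:8]=[CH:9]1)[O:6][C@@H:4]2c1cccc(F)c1`. What does C3 carry? The ester group, and it is also bonded to the ring oxygen. C2 stands on the other side of that same ring oxygen and carries a hydrogen. And the other molecule? C4 carries a hydrogen and a phenyl ring with a fluorine on it, and O6 is bonded to C4 alone.

What has to change? Compare the two sides of the arrow and you can read it off: C3-C4 forms, C2-O6 forms, and C4-O6 drops to a single bond. Inside the five-membered ring, C3-C9 drops to a single bond, C8-C2 drops to a single bond, and C9-C8 rises to a double bond.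

As drawn, from left to right, this step is a hetero-Diels-Alder reaction of a diene with a heterodienophile.

Where do the structures come from? The saddle point and the minima on both sides were optimised at B3LYP-D3(BJ)/def2-SVP in gas phase. That saddle point is exo, and the reacting atoms there form a ring of six atoms. Every other level you will meet here is a single point on those structures. So you have two questions to keep in mind. How high is the barrier at the level of the optimisation? And what does each further level give for this same saddle point?

Unless something else is named, an energy here is an electronic energy at B3LYP-D3(BJ)/def2-SVP in the gas phase and a barrier is counted from the separated molecules. Start with the level of the optimisation, where the calculation gives a barrier of 23.6 kcal/mol above the separated molecules, in electronic energy at B3LYP-D3(BJ)/def2-SVP in the gas phase. Between the two sides of the arrow stands an 11.5 kcal/mol reaction energy between the separate, relaxed molecules of the two sides, in electronic energy at B3LYP-D3(BJ)/def2-SVP in the gas phase.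

Now take M06-2X/6-311+G(d,p). What do you get for the saddle point you already have? You get a barrier of 22.9 kcal/mol above the separated molecules, in electronic energy at M06-2X/6-311+G(d,p)//B3LYP-D3(BJ)/def2-SVP in the gas phase. For the two sides of the arrow there is a 6.0 kcal/mol reaction energy between the separate, relaxed molecules of the two sides, in electronic energy at M06-2X/6-311+G(d,p)//B3LYP-D3(BJ)/def2-SVP in the gas phase. Set against B3LYP-D3(BJ)/def2-SVP, M06-2X/6-311+G(d,p)//B3LYP-D3(BJ)/def2-SVP moves the barrier, counted from the separated molecules, by 0.7 kcal/mol: the two values count as about the same; both barriers are in electronic energy in the gas phase.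

Then comes ωB97M-V/def2-TZVP, with the same question on the same structures. The answer now is a barrier of 23.8 kcal/mol above the separated molecules, in electronic energy at ωB97M-V/def2-TZVP//B3LYP-D3(BJ)/def2-SVP in the gas phase. The two sides of the arrow stand at a 5.1 kcal/mol reaction energy between the separate, relaxed molecules of the two sides, in electronic energy at ωB97M-V/def2-TZVP//B3LYP-D3(BJ)/def2-SVP in the gas phase. Set against B3LYP-D3(BJ)/def2-SVP, ωB97M-V/def2-TZVP//B3LYP-D3(BJ)/def2-SVP moves the barrier, counted from the separated molecules, by 0.2 kcal/mol: the two values count as about the same; both barriers are in electronic energy in the gas phase.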